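In `O=C(C(F)(F)F)[C:10]1=[CH:3][CH2:8][CH2:1][CH:4]=[CH:13]1.C[C:11]#[C:7]C>>O=C(C(F)(F)F)[c:10]1[cH:3][cH:8][cH:1][cH:4][cH:13]1.C/[CH:11]=[CH:7]\C` the bonds to make are H8-C11 and H1-C7, and the bonds to break are H8-C8 and C1-H1. The step drawn here, read from left to right, is a transfer of two hydrogens from a cyclohexadiene to an alkyne, drawn as one step. C8 and C1 are neighbours in the six-membered ring, and each gives up one hydrogen. H8 goes to C11 and H1 goes to C7, the two alkyne carbons, each of which carries a methyl group. The ring carbon C10 carries the ketone carbonyl with its trifluoromethyl group. C11-C7 is drawn triple on the left and double on the right, and the ring on the right is drawn as a benzene ring.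

A chemist planning this step wants one number for the barrier, yet a single saddle point offers several. How high is the saddle point that moves H8 and H1 across? Which energy is the one to quote, and counted from where?

To begin, unless the sentence names something else, read every energy as electronic energy at ωB97M-V/def2-TZVP on geometries from B3LYP-D3(BJ)/def2-SVP in the gas phase and every barrier as measured from the separated molecules. The two molecules face a barrier that comes to 35.4 kcal/mol above the separated molecules, in electronic energy at ωB97M-V/def2-TZVP//B3LYP-D3(BJ)/def2-SVP in the gas phase. With the zero-point term included, the figure becomes a barrier that comes to 32.6 kcal/mol above the separated molecules, in electronic energy with zero-point energy at ωB97M-V/def2-TZVP//B3LYP-D3(BJ)/def2-SVP in the gas phase. Enthalpy comes next, with a barrier that comes to 32.0 kcal/mol above the separated molecules, in enthalpy at ωB97M-V/def2-TZVP//B3LYP-D3(BJ)/def2-SVP in the gas phase. Free energy then gives a barrier that comes to 44.6 kcal/mol above the separated molecules, in free energy (harmonic, 1 atm) at ωB97M-V/def2-TZVP//B3LYP-D3(BJ)/def2-SVP in the gas phase. Giving the low modes their own treatment leads to a barrier that comes to 44.9 kcal/mol above the separated molecules, in free energy (low modes after Grimme, 1 atm) at ωB97M-V/def2-TZVP//B3LYP-D3(BJ)/def2-SVP in the gas phase.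

One choice remains on this ladder. The standard state of a free energy for dissolved species is the reference concentration at which each molecule is counted, a fixed molarity in place of a fixed pressure. Moved to that reference, the harmonic free energy gives a barrier that comes to 42.7 kcal/mol above the separated molecules, in free energy (harmonic, 1 M) at ωB97M-V/def2-TZVP//B3LYP-D3(BJ)/def2-SVP in the gas phase. The low-mode treatment on the same footing gives a barrier that comes to 43.0 kcal/mol above the separated molecules, in free energy (low modes after Grimme, 1 M) at ωB97M-V/def2-TZVP//B3LYP-D3(BJ)/def2-SVP in the gas phase.

Now the starting point of the count. Once the two molecules have met, the calculation has a barrier that comes to 40.0 kcal/mol above the complex of the two partners, in electronic energy at ωB97M-V/def2-TZVP//B3LYP-D3(BJ)/def2-SVP in the gas phase. The free-energy counterpart is a barrier that comes to 38.1 kcal/mol above the complex of the two partners, in free energy (harmonic, 1 M) at ωB97M-V/def2-TZVP//B3LYP-D3(BJ)/def2-SVP in the gas phase.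

How far apart do the two zeros lie? Counted from the complex of the two partners the barrier in electronic energy at B3LYP-D3(BJ)/def2-SVP in the gas phase is 6.9 kcal/mol higher than counted from the separated molecules. Keep basis-set superposition in mind: with a double-zeta basis, partners that sit close use each other's basis functions, so the complex and the saddle point both come out a few kcal/mol too low relative to the separated molecules.

Where does the step lead? The step has a reaction energy of -47.7 kcal/mol between the minima at the two ends of the path, in electronic energy at B3LYP-D3(BJ)/def2-SVP in the gas phase. The path ends on a reaction energy of -43.6 kcal/mol between the minima at the two ends of the path, in electronic energy at ωB97M-V/def2-TZVP//B3LYP-D3(BJ)/def2-SVP in the gas phase.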